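A: Here is the step as drawn: `CC/[CH:5]=[C:7](\c1c([n+](c2ccccc2[n+]1[O-])[O-])C)[O:1][CH2:6][CH:3]=[CH2:4]>>[O-][n+]1c2c(cccc2)[n+]([O-])c(c1[C:7](=[O:1])[C@H:5](CC)[CH2:4][CH:3]=[CH2:6])C`. C7 bears O1 and a fused bicyclic ring, and the ring carbon next to the one bonded to C7 carries a methyl group. Both ring nitrogens have a formal positive charge, and each holds an oxygen with a formal negative charge.
B: And the other reacting atoms?
A: C5 carries an ethyl group and one hydrogen, and it is double-bonded to C7. O1 links C7 to C6, a methylene carbon. C3 carries one hydrogen and stands between C6 and C4, and C4 is a terminal methylene carbon.
B: Which bonds change as drawn?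
A: C4-C5 forms and C6-O1 breaks. O1-C7 becomes double, C7-C5 falls to a single bond, C3-C6 becomes double, and C4-C3 turns into a single bond. In kind, the step is a Claisen rearrangement of an allyl enol ether.
B: What are the distances for the bond that forms and the bond that breaks?
A: The calculation returns a C6-O1 distance of 1.44 Å at the reactant end of the path and a C4-C5 distance of 1.54 Å at the path's end. The optimised saddle point has lengths of 2.23 Å for C4-C5 and 1.95 Å for C6-O1 at the saddle.
B: What is the bonding in that structure, at those two bonds and around C7 and C3?
A: Here GFN2-xTB provided the Wiberg bond orders. The two bonds show a C4-C5 bond order of 0.34 in the transition structure and a C6-O1 bond order of 0.40. Around C7 sit an O1-C7 bond order of 1.40 and a C7-C5 bond order of 1.44. Around C3 come a C3-C6 bond order of 1.41 and a C4-C3 bond order of 1.52.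
B: What is the barrier?
A: The origin of energies and structures is OrbMol v2 (a neural network potential). For the energies, the measure is gas-phase electronic energy, from the reactant-side minimum, if nothing else is said. The step has a barrier that comes to 29.4 kcal/mol. The barrier belongs to one starting conformer.
B: And the energy of the product side?
A: The calculation shows a reaction energy of -16.4 kcal/mol from start to end of the path. The potential was trained to match ωB97M-V in def2-TZVPD. A fit to DFT on similar steps lowered the energy of the saddle point by three tenths of a kcal/mol.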